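The first thought on seeing the two structures would be of a cycle closing on itself. The labelled step is `Fc1ccccc1[C:8](/[CH:7]=[CH:5]\[CH3:6])=[O:4]>>Fc1ccccc1/[C:8](=[CH:7]/[CH:5]=[CH2:6])[OH:4]`. C6 is the methyl carbon on C5, C5 and C7 carry the carbon-carbon double bond of the enone, and C8 bears both O4 and the aryl ring. The fluorine stands on the ring carbon next to the one bonded to C8. H6 leaves C6 and binds O4. C6-C5 and C7-C8 each rise to a double bond, and C5-C7 and C8-O4 each drop to a single bond. The step drawn here, read from left to right, is a [1,5] sigmatropic shift of hydrogen from a methyl group, cis to the carbonyl group, to the oxygen of an enone or enal, giving a dienol.

The forecaster pictured H6, C6, C5, C7, C8 and O4 as one cyclic array at the transition state. The forecaster reasoned that the barrier would come from moving the hydrogen while several pi bonds rearranged at once. It reasoned that the oxygen acceptor should lower the barrier against an all-carbon system, and that the aryl ring on C8 should help too. The forecaster judged the fluorine to be remote and of small effect. The forecaster expected the dienol to be less stable than the ketone, since the step would trade a carbon-oxygen double bond for a carbon-carbon double bond. The transition state should therefore lie toward the product and be late. The forming H6-O4 bond should be fairly short, closer to a normal hydroxyl bond than to a nonbonded contact, and the breaking H6-C6 bond should be stretched beyond its normal length.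

The calculation locates a saddle point with a single imaginary frequency of 1795i cm-1, and the path runs in one stage. What follows is free energy (low modes after Grimme, 1 atm) at ωB97M-V/def2-TZVP on geometries from B3LYP-D3(BJ)/def2-SVP in the gas phase, with each barrier counted from the reactant at its lowest located minimum, wherever nothing else is named. A question about the surroundings of the molecule comes ahead of the main numbers. At B3LYP-D3(BJ)/def2-SVP, in electronic energy, a conductor-like polarizable continuum model of acetonitrile in place of the gas phase raises the barrier, counted from the reactant at its lowest located minimum, by 1.1 kcal/mol. For the other continuum, at B3LYP-D3(BJ)/def2-SVP, in electronic energy, the SMD (solvation model based on density) continuum model of toluene in place of the gas phase moves the barrier, counted from the reactant at its lowest located minimum, by 0.6 kcal/mol: the two values count as about the same. The climb itself then depends on the functional. With the saddle point and the minima on both sides kept as optimised at B3LYP-D3(BJ)/def2-SVP, the barrier in free energy (low modes after Grimme, 1 atm) above the reactant at its lowest located minimum in the gas phase comes to 25.5 kcal/mol at B3LYP-D3(BJ)/def2-SVP, 27.7 kcal/mol at M06-2X/def2-TZVP, 23.9 kcal/mol at PBE0-D3(BJ)/def2-SVP, 29.3 kcal/mol at ωB97X-D/6-311+G(d,p) and 28.7 kcal/mol at ωB97M-V/def2-TZVP. The blind forecast of 33.0 kcal/mol for the barrier in free energy (low modes after Grimme, 1 atm) above the reactant at its lowest located minimum at ωB97M-V/def2-TZVP//B3LYP-D3(BJ)/def2-SVP in the gas phase lies 4.3 kcal/mol over the calculated value. The balance of the whole step is a reaction energy of 9.9 kcal/mol between the reactant and the product, each at its lowest located minimum, in free energy (low modes after Grimme, 1 atm) at ωB97M-V/def2-TZVP//B3LYP-D3(BJ)/def2-SVP in the gas phase.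

The geometry is best followed from the carbon side of the moving hydrogen. The optimised structures have an H6-C6 distance of 1.10 Å at the reactant end of the path and an H6-C6 distance of 1.39 Å at the transition state. The forecast of 1.40 Å for H6-C6 is 0.01 Å longer than the calculated value and counts as a hit. On the oxygen side, the saddle point has an H6-O4 distance of 1.25 Å. The forecast of 1.22 Å for H6-O4 is 0.03 Å shorter than the calculated value and counts as a hit. The hydroxyl group of the dienol ends with an H6-O4 distance of 0.97 Å at the product end of the path. In the imaginary mode, H6-O4 makes up 55% of the stretching of the two forming and breaking bonds in the imaginary mode.

By bond order is meant the Wiberg bond order in the IAO basis, by charge the IAO charge, at B3LYP-D3(BJ)/def2-SVP. The migrating atom appears as H6 with a charge of 0.16 e at the reactant end of the path and H6 with a charge of 0.27 e at the transition state. The carbon it leaves appears as C6 with a charge of -0.39 e at the reactant end of the path and C6 with a charge of -0.45 e at the transition state. The bonds to the migrating atom show a bond order of 0.42 for H6-O4 and a bond order of 0.43 for H6-C6. Along the carbon chain the saddle point has a bond order of 1.39 for C6-C5 and a bond order of 1.44 for C5-C7. Toward the oxygen it has a bond order of 1.34 for C7-C8 and a bond order of 1.38 for C8-O4. H6-O4 has made 51% of its change in bond order, and H6-C6 has made 55% of its change in bond order. The two forming and breaking bonds have made 53% of their change in bond order on average, with a synchronicity of 0.96 at the transition state. The blind forecast that the transition state would be late does not hold: this is a central transition state.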